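Which bonds have to be made and broken in `c1cc(-c2cn[c:9]([N:4]=[N+:8]=[N-:5])[n:6]c2)ccn1>>c1cc(-c2cn[c:9]3[n:4][n:8][n:5][n:6]3c2)ccn1`?

The step drawn here, read from left to right, is an azide-tetrazole ring closure.

No bond breaks as drawn, and one new bond forms: N6-N5.

What does the reactant carry? It is a pyrimidine with substituents on two opposite ring carbons. One is an azide group on C9. The other is a pyridine ring, joined through the carbon opposite its own nitrogen.

What stands at the reacting atoms? C9 lies between N6 and the unlabelled ring nitrogen. The azide is a chain of three nitrogens: N4 on C9, N8 in the middle with a formal positive charge, and N5 at the free end with a formal negative charge. N6 bears no substituent, and N5 has N8 as its one neighbour.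

What does the new bond close? N5 bonds to N6, so the end of the chain joins the ring nitrogen beside C9. The product holds a five-membered ring fused to the six-membered one. The atoms of that new ring are C9, N4, N8, N5 and N6, and C9 and N6 are the two atoms that both rings share.

What becomes of the chain itself? C9-N4 gains double-bond character. N8-N5 is drawn double in the azide and stands in the ring of the product. The product carries no formal charges as drawn.

Barriers are told in electronic energy, at B3LYP-D3(BJ)/def2-SVP; the geometries are those optimised in the gas phase, and a solvent model enters by single-point energies on them; the zero of every barrier is the reactant at its lowest located minimum.

For this step a barrier of 25.1 kcal/mol in the gas phase stands beside one of 24.1 kcal/mol in a conductor-like polarizable continuum model of toluene; the shift with the change of medium is -1.0 kcal/mol.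

In the class as counted, 414 steps, the median shift of the barrier is -0.6 kcal/mol; eight of ten lie between -0.9 kcal/mol and -0.2 kcal/mol; this step, itself counted, lies below that span.

Should a further step of the class come up, the estimate of the barrier in the conductor-like model of toluene is the value in the gas phase less 0.6 kcal/mol, the margin being 0.4 kcal/mol, the farthest that the span runs from its median; the margin is as wide as the shift scatters in the class and says nothing of a model's accuracy; with 0.4 kcal/mol of margin on 0.6 kcal/mol, eight cases of ten share the sign of the shift, while its size runs from -0.9 kcal/mol to -0.2 kcal/mol.

For the step at hand, 25.1 kcal/mol less 0.6 kcal/mol gives 24.5 kcal/mol, while the conductor-like model of toluene gives 24.1 kcal/mol; the gap, 0.4 kcal/mol, lies inside the margin; the barrier in the gas phase, left as it is, lies 1.0 kcal/mol from the value computed in the conductor-like model of toluene; the margin goes by the span's longer side, so a step past the end that lies nearer the median may still be inside it.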